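I start with the drawing: `CO[Si:8]C.Fc1c(F)c(F)c([SiH3:5])c(F)c1F>>CO[Si@H:8](C)[SiH2:5]c1c(F)c(F)c(F)c(F)c1F`. On the left, Si8 carries a methoxy group and a methyl group, and nothing else. Si5 stands next to a benzene ring with five fluorine atoms, and it bears three hydrogens, one of which is H5. On the right, Si8 holds four partners: the methoxy group, the methyl group, Si5 and the former H5. Si5 keeps its ring and its other two hydrogens.

As drawn, from left to right, this step is an insertion of a silylene into the Si-H bond of a hydrosilane.

Now I list the bonds. Si8-Si5 forms. Si8-H5 forms. Si5-H5 breaks. That makes two new bonds and one lost, all in the same step.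

I work with one set of geometries. The saddle point and the minima on both sides were optimised at B3LYP-D3(BJ)/def2-SVP, in gas phase. Every other level I use is a single point on those geometries.

So I ask three things. How high is this saddle point above the two separated molecules? How much does that height differ from level to level? And what happens to the reaction energy across the same levels? I fix my convention next. Energies are given in electronic energy at B3LYP-D3(BJ)/def2-SVP in the gas phase and a barrier is counted from the separated molecules, unless something else is named.

I take the shifts before the barriers. I begin with B3LYP-D3(BJ)/def2-TZVP. It changes the basis set and keeps the rest of the name. In electronic energy in the gas phase, the change from B3LYP-D3(BJ)/def2-SVP to B3LYP-D3(BJ)/def2-TZVP//B3LYP-D3(BJ)/def2-SVP moves the barrier, counted from the separated molecules, by 0.1 kcal/mol: the two values count as about the same. Next I take B3LYP/6-31G(d). In electronic energy in the gas phase, the change from B3LYP-D3(BJ)/def2-SVP to B3LYP/6-31G(d)//B3LYP-D3(BJ)/def2-SVP raises the barrier, counted from the separated molecules, by 8.3 kcal/mol. Then I take M06-2X/6-311+G(d,p). In electronic energy in the gas phase, the change from B3LYP-D3(BJ)/def2-SVP to M06-2X/6-311+G(d,p)//B3LYP-D3(BJ)/def2-SVP raises the barrier, counted from the separated molecules, by 3.0 kcal/mol.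

Now the barriers themselves, in the same order, with the level of the geometry at the head. The calculation has a barrier of 7.6 kcal/mol at B3LYP-D3(BJ)/def2-SVP in the gas phase, in electronic energy, above the separated molecules. Beside it stands a barrier of 7.7 kcal/mol at B3LYP-D3(BJ)/def2-TZVP//B3LYP-D3(BJ)/def2-SVP in the gas phase, in electronic energy, above the separated molecules. I write down a barrier of 15.9 kcal/mol at B3LYP/6-31G(d)//B3LYP-D3(BJ)/def2-SVP in the gas phase, in electronic energy, above the separated molecules. The list closes with a barrier of 10.6 kcal/mol at M06-2X/6-311+G(d,p)//B3LYP-D3(BJ)/def2-SVP in the gas phase, in electronic energy, above the separated molecules.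

That leaves the other end of the step, the product with its new silicon-silicon bond. How much energy separates the two reactants from it? I go through the levels once more. I start from a reaction energy of -42.3 kcal/mol at B3LYP-D3(BJ)/def2-SVP in the gas phase, in electronic energy, between the separate, relaxed molecules of the two sides. Then comes a reaction energy of -41.5 kcal/mol at B3LYP-D3(BJ)/def2-TZVP//B3LYP-D3(BJ)/def2-SVP in the gas phase, in electronic energy, between the separate, relaxed molecules of the two sides. After that I note a reaction energy of -36.6 kcal/mol at B3LYP/6-31G(d)//B3LYP-D3(BJ)/def2-SVP in the gas phase, in electronic energy, between the separate, relaxed molecules of the two sides. I end on a reaction energy of -39.9 kcal/mol at M06-2X/6-311+G(d,p)//B3LYP-D3(BJ)/def2-SVP in the gas phase, in electronic energy, between the separate, relaxed molecules of the two sides.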